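The drawn structures come first: `[C@H](c1scc(CO)n1)(c1c2c([nH]c1)cccc2)[OH:5].c1c(N2CCCC2)cc[n+:3](c1)[C:4](C(C)C)=O.CC(=O)[O-:2]>>[C:4](=O)([O:5][C@@H](c1scc(n1)CO)c1c2ccccc2[nH]c1)C(C)C.[OH:2]C(C)=O.[n:3]1ccc(cc1)N1CCCC1`. In the substrate, O5 bears H5 and is bonded to a carbon that also carries a thiazole ring and an indole ring, and the thiazole ring has a hydroxymethyl group of its own. In the isobutyryl pyrrolidinopyridinium, C4 is the carbonyl carbon of the isobutyryl group and is bonded to N3, the ring nitrogen with the formal positive charge. The ring carries a pyrrolidine group. The acetate has its formal negative charge on O2. Across the arrow, O5-C4 forms and C4-N3 breaks, while H5-O2 forms and O5-H5 breaks. The products are an ester, acetic acid and the neutral pyridine, with N3 as its ring nitrogen.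

The change drawn is an acyl transfer from an acyl pyridinium ion to an alcohol, with a carboxylate taking the proton.

The forecaster was given the drawings, the bonds that change, the method and the questions, but no number. The forecaster expected the reactants to form a tightly bound ion pair in the gas phase. The forecaster reasoned that charge attraction would offset some of the reactivity of the acylpyridinium. The carbonyl should remain highly electrophilic, although the pyrrolidine ring should make the pyridinium a less fierce acylating agent. The forecaster judged that the loss of charge would make the overall step strongly downhill and that this would keep the barrier down.

The forecaster also considered the proton. The forecaster reasoned that acetate would be a weaker base than an alkoxide in the gas phase and that the proton should wait for a well-developed O5-C4 bond. Once O5 bonded to the cationic carbonyl carbon, the hydroxyl should become much more acidic, so O5-H5 was expected to be clearly stretched. C4-N3 was expected to be clearly stretched as C4 became pyramidal, and the forecaster pictured a good neutral leaving group departing readily from a tetrahedral-like geometry.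

How high, then, is the step? The neural network potential OrbMol v2 gave both geometries and energies. The potential imitates ωB97M-V/def2-TZVPD. Every electronic energy includes a correction from a small network taught on similar steps at the potential's target DFT level. Values are gas-phase electronic energy, counted from the reactant-side minimum; at the reactant end the molecules lie together as one complex. For the step as drawn, the calculation arrives at a -18.1 kcal/mol reaction energy, between the two end minima, where the products remain together as one complex. The climb comes out as an activation barrier of 9.8 kcal/mol. The blind forecast of 9.0 kcal/mol for the barrier lay 0.8 kcal/mol too low. One conformer and arrangement of the partners was followed, and a lower one may exist.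

The remaining questions concern the individual bonds at the saddle point. Wiberg bond orders were taken from GFN2-xTB. For the new ester link, the optimised structures show an O5-C4 length of 2.09 Å at the saddle, set beside O5-C4 at 1.36 Å in the path's last minimum. Its strength appears as an O5-C4 bond order of 0.27 in the transition state. On the acetate side, the computed geometries have H5-O2 at 1.06 Å in the transition structure, set beside H5-O2 measuring 0.99 Å in the path's last minimum. The matching figure there is an H5-O2 bond order of 0.64 in the transition structure. The guess that the proton would wait for a well-developed O5-C4 bond did not hold.

The bond to the pyridine nitrogen comes next, with a C4-N3 distance of 1.45 Å at the reactant end of the path and C4-N3 at 1.50 Å at the saddle point. The forecast of 1.75 Å for C4-N3 lay 0.25 Å too long. Its strength stands at a C4-N3 bond order of 0.87.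

The hydroxyl bond remains, and the saddle point gives it an O5-H5 bond order of 0.20. Its two lengths are O5-H5 at 1.00 Å at the reactant end of the path and O5-H5 at 1.45 Å in the transition state. The guess of 1.25 Å for O5-H5 turned out 0.20 Å too short. Zero-point energy is missing from the electronic energies, and a hydrogen moves in this step. The drawing leaves out a hydrogen bond from the former H5 to a ring nitrogen (three bonds from O5), present at the end. A hydrogen bond that is not drawn joins a hydroxyl hydrogen that stays on its atom to O2 at the start and at the end. At the end of this path the pyridine has left the carbon; a shallow tetrahedral adduct on the way is not ruled out at the reference level.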